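In `O=c1o[cH:8][cH:6][cH:3][cH:5]1.CC(=O)/[CH:7]=[CH:4]/N(C)C>>CC(=O)[C@@H:7]1[C@H:8]2OC(=O)[C@H:5]([CH:3]=[CH:6]2)[C@H:4]1N(C)C`, the reacting carbons of the two molecules carry distinct neighbours. Within the six-membered ring of `O=c1[cH:5][cH:3][cH:6][cH:8]o1`, C8 is bonded to the ring oxygen and C5 to the ring carbonyl carbon, and each of these two carbons bears one hydrogen. In `CC(=O)/[CH:7]=[CH:4]/N(C)C`, C7 bears an acetyl group and C4 a dimethylamino group, each of these two carbons also bears one hydrogen, and the two groups stand trans across the double bond. The step drawn here, read from left to right, is a Diels-Alder reaction of a 2-pyrone with an alkene. The ring carbons C5, C3, C6 and C8 make up the diene, and C4 and C7 are the alkene carbons. Two bonds form: C5-C4 forms between the ring carbon next to the carbonyl group and the carbon bearing nitrogen, and C8-C7 forms between the ring carbon next to the ring oxygen and the carbon bearing the acetyl group. C5-C3 and C6-C8 each drop to a single bond, C3-C6 rises to a double bond, and C4-C7 drops to a single bond. The product `CC(=O)[C@H:7]1[C@H:4](N(C)C)[C@H:5]2[CH:3]=[CH:6][C@@H:8]1OC2=O` contains a new six-membered carbocycle of C5, C3, C6, C8, C7 and C4, bridged between C8 and C5 by the ring oxygen and the carbonyl carbon of the former pyrone. C8 and C5 are now bridgehead carbons, each bearing one hydrogen. Gas phase, electronic energies, barriers from the separated molecules; the geometries come from B3LYP-D3(BJ)/def2-SVP. From B3LYP/def2-SVP to B3LYP-D3(BJ)/def2-SVP this step's barrier goes from 25.4 kcal/mol to 12.4 kcal/mol: by -13.0 kcal/mol. The class's own record, 180 steps computed alike: a median move of -12.4 kcal/mol, eight of ten from -13.5 kcal/mol to -11.0 kcal/mol: this step lies inside that span. For a next step computed alike expect the barrier at B3LYP-D3(BJ)/def2-SVP within 1.4 kcal/mol of its barrier at B3LYP/def2-SVP plus the class's median: eight of ten or more of the counted steps lay inside. Left as it stands, this step's 25.4 kcal/mol at B3LYP/def2-SVP lies 13.0 kcal/mol from its barrier at B3LYP-D3(BJ)/def2-SVP; the class's median added gives a sum of 13.0 kcal/mol, 0.6 kcal/mol away: within the allowance. This step is one of the 180 steps counted.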